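Student: What changes between the two sides of this step, atom by atom?

Tutor: Look at the groups on the reacting atoms in the step as drawn: `COC(=O)[c:1]1c(=O)o[cH:9][cH:4][cH:6]1.O=C[CH:8]=[CH2:7]>>COC(=O)[C@:1]12C(=O)O[C@H:9]([CH:4]=[CH:6]1)[CH2:7][C@@H:8]2C=O`. As drawn, from left to right, this step is a Diels-Alder reaction of a 2-pyrone with an alkene. The left side holds two molecules. The pyrone is a six-membered ring of five carbons and one oxygen. C1 carries a methyl ester group and has the ring carbonyl carbon as its neighbour. C9 carries one hydrogen and is bonded directly to the ring oxygen. C4 and C6 lie between C9 and C1, each with one hydrogen. The other molecule is a three-carbon aldehyde: C8 carries the formyl group and one hydrogen, and C7 is a methylene end, double-bonded to C8. The right side holds one bicyclic lactone. C1-C8 forms, joining the carbon with the ester group to the carbon with the formyl group. C9-C7 forms, joining the carbon on the ring oxygen to the methylene carbon. No atom leaves, and no bond is gone outright. C1-C6 drops to a single bond. C4-C9 drops to a single bond. C6-C4 rises to a double bond. C8-C7 drops to a single bond. C1 and C9 are now bridgeheads, joined by three bridges of two atoms each: C6 and C4; the carbonyl carbon and the ring oxygen; C8 and C7. The geometries come from B3LYP-D3(BJ)/def2-SVP and stay the same at both levels; each reaction energy is taken between the separate, relaxed molecules of the two sides; all energies are electronic energies in the gas phase. This step's reaction energy is -14.4 kcal/mol at B3LYP/def2-SVP and -24.6 kcal/mol at B3LYP-D3(BJ)/def2-SVP: a shift of -10.2 kcal/mol. Among the 317 steps counted for this class, the median shift is -10.4 kcal/mol and eight of ten fall between -12.2 kcal/mol and -8.8 kcal/mol; among those counted, this step lies inside that span. Given a further step of the class, take 10.4 kcal/mol off its reaction energy at B3LYP/def2-SVP to estimate the one at B3LYP-D3(BJ)/def2-SVP, usually to within 1.8 kcal/mol, as far as that span reaches from the median; it is the shift's spread that the margin measures: how near either level comes to the true value is another matter. This step by the rule: -14.4 kcal/mol less 10.4 kcal/mol comes to -24.8 kcal/mol; the calculation at B3LYP-D3(BJ)/def2-SVP has -24.6 kcal/mol, 0.2 kcal/mol away, inside the margin.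

How often such an estimate holds was counted on some computed cases of the class; for further cases it may hold less often.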